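Two new bonds to make in `[CH:7]#[N+:4][NH-:9].O=[N+]([O-])c1ccc(C[C:2]#[CH:6])cc1>>O=[N+]([O-])c1ccc(C[c:2]2[cH:7][n:4][nH:9][cH:6]2)cc1`: C7-C2 and N9-C6. No bond is drawn as breaking outright. Each reactant brings a triple bond to the reacting end: C7-N4 in `[CH:7]#[N+:4][NH-:9]` and C2-C6 in `[CH:6]#[C:2]Cc1ccc([N+](=O)[O-])cc1`. Reading the labels: C7, the carbon end of the first reactant, joins C2, the alkyne carbon that bears the methylene group. N9, the end with the hydrogen and the negative formal charge, joins the terminal carbon C6. N4 carries the positive formal charge and sits between C7 and N9. In `O=[N+]([O-])c1ccc(C[c:2]2[cH:7][n:4][nH:9][cH:6]2)cc1` the atoms C2, C7, N4, N9 and C6 make up one five-membered ring, and the hydrogens on C7, N9 and C6 stay where they were. The nitro group and its benzene ring hang on C2 through the methylene carbon and take no part in the drawn bond changes.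

The step drawn here, read from left to right, is a 1,3-dipolar cycloaddition of a nitrile imine to an alkyne.

Note for later: one set of structures serves everything below. The saddle point and the minima on both sides were optimised at B3LYP-D3(BJ)/def2-SVP, and each other level is a single point on those structures. At the saddle point the reacting atoms form a ring of five atoms.

Open questions: what does the barrier come to, what does the reaction energy come to, and how much does each number differ from level to level?

Here the level is B3LYP-D3(BJ)/def2-SVP in the gas phase, energies are told in electronic energy and a barrier is measured from the separated molecules, save where something else is named. The calculation gives the step a barrier that comes to 6.2 kcal/mol in electronic energy above the separated molecules at B3LYP-D3(BJ)/def2-SVP in the gas phase. For the whole step, from reactants to product, it finds a reaction energy that comes to -109.4 kcal/mol in electronic energy between the separate, relaxed molecules of the two sides at B3LYP-D3(BJ)/def2-SVP in the gas phase.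

Next, same basis set with the dispersion term taken away: B3LYP/def2-SVP. This single point yields a barrier that comes to 12.0 kcal/mol in electronic energy above the separated molecules at B3LYP/def2-SVP//B3LYP-D3(BJ)/def2-SVP in the gas phase. At B3LYP-D3(BJ)/def2-SVP, in electronic energy, the D3(BJ) dispersion term lowers the barrier, counted from the separated molecules, by 5.8 kcal/mol. Beside that barrier stands a reaction energy that comes to -104.2 kcal/mol in electronic energy between the separate, relaxed molecules of the two sides at B3LYP/def2-SVP//B3LYP-D3(BJ)/def2-SVP in the gas phase.

Last one, with functional and basis set both swapped: here the step carries a barrier that comes to 11.1 kcal/mol in electronic energy above the separated molecules at ωB97X-D/def2-TZVP//B3LYP-D3(BJ)/def2-SVP in the gas phase. In electronic energy in the gas phase, the change from B3LYP-D3(BJ)/def2-SVP to ωB97X-D/def2-TZVP//B3LYP-D3(BJ)/def2-SVP raises the barrier, counted from the separated molecules, by 4.9 kcal/mol. Reactants to product, the entry to write down is a reaction energy that comes to -110.1 kcal/mol in electronic energy between the separate, relaxed molecules of the two sides at ωB97X-D/def2-TZVP//B3LYP-D3(BJ)/def2-SVP in the gas phase.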